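Which bonds, by their atom labels, have to be made and broken in `C[C:1](C)=[NH:3].C#[C:7][NH:2]C>>C#[C:7][NH:3][C:1](C)(C)[NH:2]C`? A class means here the same pattern of bonds that form, break or change their order, between the same elements; its members are steps of two public data sets, computed anew.

Two bonds form here, N2-C1 and C7-N3. One bond breaks, N2-C7. C1-N3 drops to a single bond.

What are the two molecules? On the left stands the imine of acetone: C1 carries two methyl groups and is doubly bonded to N3, and N3 carries one hydrogen. Beside it stands a secondary amine whose nitrogen, N2, carries one hydrogen, a methyl group and an ethynyl group. C7 is the alkyne carbon bonded to N2, and the other alkyne carbon, at the end of the chain, carries one hydrogen.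

What sits at the reacting atoms? Of these four, C1 and C7 are carbons, N2 and N3 are nitrogens. The two methyl groups on C1, the methyl group and the hydrogen on N2, the hydrogen on N3 and the triple bond at C7 stay in place through the step as drawn.

How are the four atoms linked at the saddle point? At the transition state the reacting atoms form a ring of four atoms, which runs C1, N2, C7, N3 and back to C1.

What is new in the product? It is one molecule, with the new bonds N2-C1 and C7-N3. C1 now bears two methyl groups and two nitrogens, N3 bears the ethynyl group, one hydrogen and C1, and N2 bears C1, a methyl group and one hydrogen.

Gas phase, electronic energies, barriers from the separated molecules; the geometries come from B3LYP-D3(BJ)/def2-SVP. -2.5 kcal/mol: by so much this step's barrier moves from M06-2X/def2-TZVP, 52.1 kcal/mol, to ωB97M-V/def2-TZVP, 49.6 kcal/mol. The class's own record, 106 steps computed alike: a median move of -0.8 kcal/mol, eight of ten from -1.7 kcal/mol to 0.0 kcal/mol: this step lies under the lower end of that span. What to allow for on a next step of this class computed alike: 0.9 kcal/mol around the barrier at M06-2X/def2-TZVP with the class's median added, as in eight of ten or more of these steps. For this step the sum did not come within the allowance: 51.3 kcal/mol, 1.7 kcal/mol from its barrier at ωB97M-V/def2-TZVP; without the median added the miss is 2.5 kcal/mol; this step is one of the 106 steps counted.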